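Question: in the reaction `Fc1c(F)c(F)c([N:8]=[N+:3]=[N-:5])c(F)c1F.CN(C)[C:6]#[N:1]>>CN(C)[c:6]1[n:8](-c2c(F)c(F)c(F)c(F)c2F)[n:3][n:5][n:1]1`, which atoms become bonded, what does each reacting atom bear in the product, and how is the barrier of the step corrected?

The azide end N8 sits directly on a pentafluorophenyl ring, and the two ring carbons next to the point of attachment each bear a fluorine atom. The cyano carbon C6 sits directly on a dimethylamino group, whose nitrogen bears two methyl groups. As drawn, from left to right, this step is a 1,3-dipolar cycloaddition of an organic azide to a cyano group.

The azide is a chain of three nitrogens, N8, N3 and N5, drawn with double bonds N8-N3 and N3-N5, a formal plus charge on N3 and a formal minus charge on N5. Its partner is a cyanamide, with a triple bond C6-N1 that ends in the bare nitrogen N1.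

Two bonds form: N8-C6 joins the aryl-bearing end of the azide to the cyano carbon, and N5-N1 joins the terminal azide nitrogen to the cyano nitrogen. N8-N3 drops to a single bond, and C6-N1 drops from a triple to a double bond and stands in the product as a ring bond. At the saddle point the reacting atoms form a ring of five atoms.

The product holds a new tetrazole ring: N8 there bears the pentafluorophenyl ring, C6 the dimethylamino group, and N3, N5 and N1 bear no substituent and no formal charge.

B3LYP-D3(BJ)/def2-SVP, gas phase, for energies, geometries and harmonic frequencies alike; in this class two molecules meet at the saddle point, and both barriers count from the separated molecules. Vibrations keep half a quantum each even at absolute zero: the zero-point energy; its change on the way to the saddle point goes into the barrier. The electronic barrier of this step, 19.3 kcal/mol, becomes 20.2 kcal/mol with zero-point energy: the correction amounts to +0.9 kcal/mol. The class is counted over 31 steps: their median correction is +0.9 kcal/mol, and four in five of them fall between +0.7 kcal/mol and +1.1 kcal/mol; the step told here lies inside that range. Adding 0.9 kcal/mol to the electronic barrier of each of these steps gave the one with zero-point energy to within 0.2 kcal/mol in at least four cases in five: the margin to keep. Applied here the rule yields 20.2 kcal/mol, the calculation 20.2 kcal/mol; that leaves 0.0 kcal/mol, which is inside the margin.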